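How far apart do the two joining carbons stand at the transition state of this step? We put the reaction on the board: `c1(c(C)cc([C@H]2C[CH:1]2)cc1)-c1noc(n1)-c1ccc(OC(C)C)c(C#N)c1.[CH2:8]=[CH:7]C#N>>c1cc(cc(c1-c1nc(on1)-c1ccc(c(C#N)c1)OC(C)C)C)[C@@H]1[C@H:1](C1)[CH2:8][CH:7]C#N`. The drawing shows an addition of a carbon radical to an alkene that carries an acceptor group. The substrate holds a three-membered ring. C1 is a member of that ring, bears one hydrogen and carries the unpaired electron; the ring carbon next to it bears the substituted benzene ring. In the acrylonitrile, C8 is the methylene end and C7 bears the cyano group. We read off one forming bond, C1-C8, and the drawn structures show no bond breaking. C8-C7 drops to a single bond, and in the product the unpaired electron sits on C7, beside the cyano group.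

Two questions stand open for us. How much distance remains in C1-C8 in the transition structure? And how much has C8-C7 stretched there? For comparison, we write down the alkene of the reactant, which has C8-C7 measuring 1.33 Å at the reactant end of the path. The saddle point shows C1-C8 at 2.40 Å at the saddle point and C8-C7 measuring 1.35 Å at the transition state. The product has C1-C8 of length 1.52 Å in the path's last minimum and C8-C7 measuring 1.50 Å at the path's product end.

Now we turn to what the step costs. For the energies, numbers mean gas-phase electronic energy, counted from the partners' complex. The energies and coordinates come from a neural network potential, OrbMol v2. How high is the climb to this saddle point? For this addition we write a 4.4 kcal/mol barrier on the board. And where does the step finish? The calculation puts a -38.4 kcal/mol reaction energy, from one end of the path to the other beside it. The barrier is counted from a single conformer and arrangement of the partners, and a lower one is not ruled out. The potential imitates ωB97M-V with def2-TZVPD.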